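Two bonds have to be made and one broken in `Cl[Si:7]Cl.C[SiH3:8]>>C[SiH2:8][SiH:7](Cl)Cl`: Si7-Si8 and Si7-H8 form, and Si8-H8 breaks. On the left, Si7 carries two chlorine atoms and nothing else, while Si8 carries a methyl group and three hydrogen atoms, H8 among them. On the right, Si7 is bonded to both chlorine atoms, to the former H8 and to Si8, and Si8 keeps its methyl group and two hydrogen atoms. The step drawn here, read from left to right, is an insertion of a silylene into the Si-H bond of a hydrosilane. The silylene in this step bears a hetero atom on its silicon.

The saddle point of this step and the minima on both sides were optimised at B3LYP-D3(BJ)/def2-SVP in the gas phase. Every other level named below is a single point on those geometries. Two questions are open. What barrier does each level give for this saddle point? How far does each number stand from the one at the geometry's own level?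

Energies are given in electronic energy at B3LYP-D3(BJ)/def2-SVP in the gas phase, unless something else is named, and a barrier is counted from the separated molecules. The calculation starts from a barrier in electronic energy above the separated molecules at B3LYP-D3(BJ)/def2-SVP in the gas phase that comes to 17.0 kcal/mol. Changing the basis set alone yields a barrier in electronic energy above the separated molecules at B3LYP-D3(BJ)/6-31G(d)//B3LYP-D3(BJ)/def2-SVP in the gas phase that comes to 17.6 kcal/mol. Three levels remain, each with another functional and another basis set. The first of them yields a barrier in electronic energy above the separated molecules at M06-2X/6-311+G(d,p)//B3LYP-D3(BJ)/def2-SVP in the gas phase that comes to 16.3 kcal/mol. The second returns a barrier in electronic energy above the separated molecules at PBE0-D3(BJ)/def2-TZVP//B3LYP-D3(BJ)/def2-SVP in the gas phase that comes to 9.2 kcal/mol. The third arrives at a barrier in electronic energy above the separated molecules at ωB97M-V/def2-TZVP//B3LYP-D3(BJ)/def2-SVP in the gas phase that comes to 16.4 kcal/mol.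

The two ends of the step come next. What energy separates the product from the two reactants at each level? The step carries a -34.1 kcal/mol reaction energy in electronic energy between the separate, relaxed molecules of the two sides at B3LYP-D3(BJ)/def2-SVP in the gas phase. The change of basis set alone gives a -33.8 kcal/mol reaction energy in electronic energy between the separate, relaxed molecules of the two sides at B3LYP-D3(BJ)/6-31G(d)//B3LYP-D3(BJ)/def2-SVP in the gas phase. The three remaining levels, in the same sequence, begin with a -34.1 kcal/mol reaction energy in electronic energy between the separate, relaxed molecules of the two sides at M06-2X/6-311+G(d,p)//B3LYP-D3(BJ)/def2-SVP in the gas phase. Next comes a -38.6 kcal/mol reaction energy in electronic energy between the separate, relaxed molecules of the two sides at PBE0-D3(BJ)/def2-TZVP//B3LYP-D3(BJ)/def2-SVP in the gas phase, and the series closes with a -32.0 kcal/mol reaction energy in electronic energy between the separate, relaxed molecules of the two sides at ωB97M-V/def2-TZVP//B3LYP-D3(BJ)/def2-SVP in the gas phase.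

That leaves the second question, taken level by level in the same sequence. For the change of basis set alone, in electronic energy in the gas phase, the change from B3LYP-D3(BJ)/def2-SVP to B3LYP-D3(BJ)/6-31G(d)//B3LYP-D3(BJ)/def2-SVP moves the barrier, counted from the separated molecules, by 0.6 kcal/mol, which counts as about the same. Turning to the three other functionals, in electronic energy in the gas phase, the change from B3LYP-D3(BJ)/def2-SVP to M06-2X/6-311+G(d,p)//B3LYP-D3(BJ)/def2-SVP moves the barrier, counted from the separated molecules, by 0.7 kcal/mol, which counts as about the same. Next, in electronic energy in the gas phase, the change from B3LYP-D3(BJ)/def2-SVP to PBE0-D3(BJ)/def2-TZVP//B3LYP-D3(BJ)/def2-SVP lowers the barrier, counted from the separated molecules, by 7.8 kcal/mol. Finally, in electronic energy in the gas phase, the change from B3LYP-D3(BJ)/def2-SVP to ωB97M-V/def2-TZVP//B3LYP-D3(BJ)/def2-SVP moves the barrier, counted from the separated molecules, by 0.6 kcal/mol, which counts as about the same.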